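`COC(=O)[CH:1]=[N+:8]=[N-:9].COB(OC)[C:6]#[CH:5]`

Two bonds have to be made, C1-C5 and N9-C6, and no bond of either partner is broken outright. The whole change is `COC(=O)[CH:1]=[N+:8]=[N-:9].COB(OC)[C:6]#[CH:5]>>COB(OC)[C:6]1=[CH:5][C@@H:1](C(=O)OC)[N:8]=[N:9]1`. In the diazo ester `COC(=O)[CH:1]=[N+:8]=[N-:9]`, C1 carries the ester group and one hydrogen, N8 is the central nitrogen with the formal positive charge, and N9 is the terminal nitrogen with the formal negative charge. In the alkyne `COB(OC)[C:6]#[CH:5]`, C6 carries the dimethoxyboryl group and C5 is the terminal carbon with its hydrogen. Carbon joins carbon and the terminal nitrogen joins the boron-bearing carbon, so a ring closes in the product `COB(OC)[C:6]1=[CH:5][C@@H:1](C(=O)OC)[N:8]=[N:9]1`. As drawn, C1-N8 drops to a single bond, the triple bond C5-C6 becomes a double bond, and both formal charges are gone. At the saddle point the reacting atoms form a ring of five atoms, with the ester carbonyl group s-trans to the reacting C1-N8 double bond.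

The saddle point and the minima on both sides of it were optimised at B3LYP-D3(BJ)/def2-SVP in the gas phase; each further level is a single point on those structures. How high is the barrier at the level of the optimisation? What do the remaining levels make of the same saddle point? What belongs to the dispersion term alone?

A convention comes before the energies: unless something else is named, an energy here is an electronic energy at B3LYP-D3(BJ)/def2-SVP in the gas phase, and a barrier is counted from the complex of the two partners. Over all six levels, the barrier in electronic energy above the complex of the two partners in the gas phase, always with the saddle point and the minima on both sides as optimised at B3LYP-D3(BJ)/def2-SVP, comes to 19.4 kcal/mol at B3LYP-D3(BJ)/def2-SVP, 18.9 kcal/mol at B3LYP/def2-SVP, 18.0 kcal/mol at B3LYP-D3(BJ)/6-31G(d), 17.3 kcal/mol at PBE0-D3(BJ)/def2-SVP, 17.7 kcal/mol at PBE0-D3(BJ)/def2-TZVP and 23.0 kcal/mol at ωB97X-D/def2-TZVP.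

The reaction energies are taken in the same order of levels. The geometry's own level yields a -33.0 kcal/mol reaction energy in electronic energy between the minima at the two ends of the path at B3LYP-D3(BJ)/def2-SVP in the gas phase. With the dispersion term left out, the calculation finds a -34.6 kcal/mol reaction energy in electronic energy between the minima at the two ends of the path at B3LYP/def2-SVP//B3LYP-D3(BJ)/def2-SVP in the gas phase. The other basis set with the same functional brings a -36.3 kcal/mol reaction energy in electronic energy between the minima at the two ends of the path at B3LYP-D3(BJ)/6-31G(d)//B3LYP-D3(BJ)/def2-SVP in the gas phase. Next come a -42.5 kcal/mol reaction energy in electronic energy between the minima at the two ends of the path at PBE0-D3(BJ)/def2-SVP//B3LYP-D3(BJ)/def2-SVP in the gas phase and a -40.2 kcal/mol reaction energy in electronic energy between the minima at the two ends of the path at PBE0-D3(BJ)/def2-TZVP//B3LYP-D3(BJ)/def2-SVP in the gas phase. The final entry is a -35.8 kcal/mol reaction energy in electronic energy between the minima at the two ends of the path at ωB97X-D/def2-TZVP//B3LYP-D3(BJ)/def2-SVP in the gas phase.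

The shifts of the barrier are counted against the geometry's own level. As for dispersion, at B3LYP-D3(BJ)/def2-SVP, in electronic energy, the D3(BJ) dispersion term moves the barrier, counted from the complex of the two partners, by 0.5 kcal/mol, which counts as about the same. With the basis set exchanged, going from B3LYP-D3(BJ)/def2-SVP to B3LYP-D3(BJ)/6-31G(d)//B3LYP-D3(BJ)/def2-SVP, in electronic energy in the gas phase, lowers the barrier, counted from the complex of the two partners, by 1.4 kcal/mol. With the functional exchanged, going from B3LYP-D3(BJ)/def2-SVP to PBE0-D3(BJ)/def2-SVP//B3LYP-D3(BJ)/def2-SVP, in electronic energy in the gas phase, lowers the barrier, counted from the complex of the two partners, by 2.1 kcal/mol. With both exchanged, going from B3LYP-D3(BJ)/def2-SVP to PBE0-D3(BJ)/def2-TZVP//B3LYP-D3(BJ)/def2-SVP, in electronic energy in the gas phase, lowers the barrier, counted from the complex of the two partners, by 1.7 kcal/mol. For the remaining level, going from B3LYP-D3(BJ)/def2-SVP to ωB97X-D/def2-TZVP//B3LYP-D3(BJ)/def2-SVP, in electronic energy in the gas phase, raises the barrier, counted from the complex of the two partners, by 3.6 kcal/mol.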